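`C[C@H:9](F)[CH2:4][O:3][CH:2]=[O:6]>>C[C:9](F)=[CH2:4].[O:3]=[CH:2][OH:6]`

`COC[C@@H:9](C)[CH2:4][O:3][CH:2]=[O:6]>>COC[C:9](C)=[CH2:4].[O:3]=[CH:2][OH:6]`

Each of the two reactions drawn here, read from left to right, is an ester pyrolysis (syn elimination of an acid from a carboxylic or carbonic ester).

The reacting core is the same in the fluoro member and the methoxymethyl member: each molecule is a formate ester. The formyl carbon C2 carries the carbonyl oxygen O6 and the ester oxygen O3, O3 is bonded to the methylene carbon C4, and C4 is bonded to C9, which bears a methyl group and the hydrogen H9. In both reactions H9-O6 forms, H9-C9 breaks and C4-O3 breaks, and the reacting atoms form a ring of six atoms at the transition state. C9-C4 rises to a double bond, O3-C2 rises to a double bond and C2-O6 drops to a single bond. The one group changed is the remaining substituent on C9, an atom that loses its bond to H9: a fluorine atom in the fluoro member, a methoxymethyl group in the methoxymethyl member. Both reactions give formic acid and an alkene with C4 as its methylene end and that substituent and the methyl group on C9.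

Both kinds of energy are computed on one set of geometries, optimised at B3LYP-D3(BJ)/def2-SVP, with the harmonic frequencies from there; for either member a barrier is the height above the reactant at its lowest located minimum; the barriers are given at B3LYP-D3(BJ)/def2-SVP, in the gas phase, all of them; two barriers that lie 1.0 kcal/mol or less apart count as too close to call; for the free energies every molecule counts as an ideal gas at 1 atm and 298.15 K. In electronic energy one finds a barrier of 53.8 kcal/mol for the fluoro member and of 50.4 kcal/mol for the methoxymethyl member; between the two lies a gap of 3.4 kcal/mol, the methoxymethyl member being the lower. In free energy, the fluoro member has a barrier of 49.1 kcal/mol and the methoxymethyl member one of 44.6 kcal/mol; the methoxymethyl member's is the lower by 4.5 kcal/mol. From electronic energy to free energy the fluoro member's barrier moves by -4.7 kcal/mol and the methoxymethyl member's by -5.8 kcal/mol; taken as the methoxymethyl member's barrier less the fluoro member's, the gap is -3.4 kcal/mol in electronic energy and -4.5 kcal/mol in free energy, a move of 1.1 kcal/mol. Across 157 counted pairs of 169 reactions in this class, a barrier's move has a median size of 4.9 kcal/mol, a gap's move one of 0.4 kcal/mol, and eight of ten gaps move by no more than 1.1 kcal/mol; of the 105 pairs whose gap is called in electronic energy, the order in free energy is the same in 98, the reverse in none and too close to call in 7; this pair is among those counted. If a further pair of this class is in question, the gap in electronic energy carries over to free energy as it is, within 1.1 kcal/mol in eight cases of ten; a barrier by itself moves by 4.9 kcal/mol in the median, at least twice as far as a gap (0.4 kcal/mol); these numbers are on the change of the kind of energy alone, not on how true the harmonic treatment is. This pair's gap moves by 1.1 kcal/mol, within the allowance of 1.1 kcal/mol; and the order stands: the lower barrier is the methoxymethyl member's in electronic energy and in free energy.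

How often such an estimate holds was counted on some computed cases of the class; for further cases it may hold less often.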